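`COC(=O)[CH:6]=[N+:5]=[N-:8].C1CC[C:3](=[S:9])CC1`

What does an exchange of the ethyl group on C6 for a methoxycarbonyl group do to the addition of a diazo compound to cyclohexanethione? The single change is that group: the methoxycarbonyl member starts from `COC(=O)C=[N+]=[N-]`, the ethyl member from `CCC=[N+]=[N-]`, and both meet `S=C1CCCCC1`. With labels, the methoxycarbonyl reaction is drawn as `COC(=O)[CH:6]=[N+:5]=[N-:8].C1CC[C:3](=[S:9])CC1>>COC(=O)[C@@H:6]1[N:5]=[N:8][C:3]2(CCCCC2)[S:9]1`. Two bonds form: C6-S9 and N8-C3. C6-N5 drops to a single bond, and S9-C3 drops to a single bond. The product holds a five-membered ring of C6, N5, N8, C3 and S9. The changed group stands on C6 itself, one of the atoms that takes a new bond.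

How high is the barrier in each member? What happens to the new bond at C6, and to the one at the other end of the diazo unit? Where does each reaction end?

For the energies that come, unless the sentence names something else, read every energy as electronic energy at ωB97M-V/def2-TZVP on geometries from B3LYP-D3(BJ)/def2-SVP in the gas phase and every barrier as measured from the separated molecules. In the calculation, from the ethyl member to the methoxycarbonyl member the barrier in electronic energy above the separated molecules at ωB97M-V/def2-TZVP//B3LYP-D3(BJ)/def2-SVP in the gas phase goes up by 4.6 kcal/mol, from 7.1 kcal/mol to 11.7 kcal/mol. For comparison, the barrier in electronic energy above the separated molecules at B3LYP-D3(BJ)/def2-SVP in the gas phase for the ethyl member, 4.1 kcal/mol, is lower than that for the methoxycarbonyl member, 6.7 kcal/mol.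

Next come the two transition states, one bond at a time. The bond at the carbon that carries the group is the one to inspect now: in the optimised structures, C6-S9 at the transition state of the methoxycarbonyl member, 2.43 Å, is shorter than that bond at the transition state of the ethyl member, 2.49 Å. The new bond at the other end of the diazo unit is the next to look at: N8-C3 at the transition state of the methoxycarbonyl member, 2.19 Å, is shorter than that bond at the transition state of the ethyl member, 2.26 Å.

How far has each bond come along its path? Here bond orders are Wiberg bond orders in the IAO basis, at B3LYP-D3(BJ)/def2-SVP. At C6, the share of its change in bond order that C6-S9 has made at the transition state of the ethyl member, 31%, and that at the transition state of the methoxycarbonyl member, 35%, are about the same. At C3, N8-C3 stands at 34% of its change in bond order at the transition state of the methoxycarbonyl member, and N8-C3 stands at 29% of its change in bond order at the transition state of the ethyl member. Within one member, the two new bonds can be set beside each other: at the transition state of the methoxycarbonyl member, C6-S9 and N8-C3 are about equally far along. The ethyl member gives its own answer: at the transition state of the ethyl member, C6-S9 and N8-C3 are about equally far along. As for the position on the path, the transition state is early in both members.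

The step ends in `COC(=O)[C@@H]1N=NC2(CCCCC2)S1` for the methoxycarbonyl member and in `CC[C@@H]1N=NC2(CCCCC2)S1` for the ethyl member. On the energy of these products, the reaction energy in electronic energy between the separate, relaxed molecules of the two sides at ωB97M-V/def2-TZVP//B3LYP-D3(BJ)/def2-SVP in the gas phase for the methoxycarbonyl member, -29.3 kcal/mol, is higher than that for the ethyl member, -39.7 kcal/mol.

And the N8-C3 distance at the transition state, set beside the barrier?

In this pair the lower barrier in electronic energy above the separated molecules at ωB97M-V/def2-TZVP//B3LYP-D3(BJ)/def2-SVP in the gas phase goes with the longer N8-C3 distance at the transition state.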